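How far does the barrier of this step differ from one level of theory to the next?

Let us start from the drawing: `C[C:7]1=[CH:1][C@@H:9]2[C:4](=O)[O:10][C@H:3]1[CH:6]=[C:5]2c1ccc([N+](=O)[O-])cc1>>C[c:7]1[cH:1][cH:9][c:5](-c2ccc([N+](=O)[O-])cc2)[cH:6][cH:3]1.O=[C:4]=[O:10]`. In the reactant, C9 and C3 are the two bridgeheads of the bicyclic frame. C9 carries the carbonyl carbon C4, and its neighbours in the frame are C1 and C5, with the nitrophenyl group on C5. C3 carries the ring oxygen O10, and its neighbours are C6 and C7, with the methyl group on C7. C4 and O10 are joined to each other, and together they form one bridge.

The step drawn here, read from left to right, is a retro-Diels-Alder loss of carbon dioxide from the bicyclic adduct of a 2-pyrone and an alkyne.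

Comparing the two sides, C9-C4 and C3-O10 break. The bridge leaves as carbon dioxide, and O10-C4 gains double-bond character. The carbons C9, C1, C7, C3, C6 and C5 remain as a six-membered ring carrying the methyl and nitrophenyl groups.

Two questions are open now. How high is the saddle point of this step above the reactant? And what does each of the other levels give for the same step?

Take the level of the geometries to begin with. The saddle point and the minima on both sides were optimised there, and every other level below is a single point on those geometries. The level is B3LYP-D3(BJ)/def2-SVP in the gas phase and the energies are given in electronic energy, unless something else is named; a barrier is counted from the reactant at its lowest located minimum. For the saddle point, the calculation finds a 14.1 kcal/mol barrier in electronic energy above the reactant at its lowest located minimum at B3LYP-D3(BJ)/def2-SVP in the gas phase. Over the whole step there is a -45.6 kcal/mol reaction energy in electronic energy between the separate, relaxed molecules of the two sides at B3LYP-D3(BJ)/def2-SVP in the gas phase.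

Now keep those structures and change the level, starting with B3LYP/6-31G(d). This single point yields a 13.9 kcal/mol barrier in electronic energy above the reactant at its lowest located minimum at B3LYP/6-31G(d)//B3LYP-D3(BJ)/def2-SVP in the gas phase. For the two sides of the reaction it yields a -50.2 kcal/mol reaction energy in electronic energy between the separate, relaxed molecules of the two sides at B3LYP/6-31G(d)//B3LYP-D3(BJ)/def2-SVP in the gas phase. In electronic energy in the gas phase, the change from B3LYP-D3(BJ)/def2-SVP to B3LYP/6-31G(d)//B3LYP-D3(BJ)/def2-SVP moves the barrier, counted from the reactant at its lowest located minimum, by 0.2 kcal/mol, which counts as about the same.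

Turn then to M06-2X/def2-TZVP. Here the saddle point stands at a 19.5 kcal/mol barrier in electronic energy above the reactant at its lowest located minimum at M06-2X/def2-TZVP//B3LYP-D3(BJ)/def2-SVP in the gas phase. The two sides are separated by a -44.7 kcal/mol reaction energy in electronic energy between the separate, relaxed molecules of the two sides at M06-2X/def2-TZVP//B3LYP-D3(BJ)/def2-SVP in the gas phase. In electronic energy in the gas phase, the change from B3LYP-D3(BJ)/def2-SVP to M06-2X/def2-TZVP//B3LYP-D3(BJ)/def2-SVP raises the barrier, counted from the reactant at its lowest located minimum, by 5.4 kcal/mol.

The remaining level is ωB97X-D/def2-TZVP. Its single point comes to a 17.9 kcal/mol barrier in electronic energy above the reactant at its lowest located minimum at ωB97X-D/def2-TZVP//B3LYP-D3(BJ)/def2-SVP in the gas phase. Between the two sides it has a -47.0 kcal/mol reaction energy in electronic energy between the separate, relaxed molecules of the two sides at ωB97X-D/def2-TZVP//B3LYP-D3(BJ)/def2-SVP in the gas phase. In electronic energy in the gas phase, the change from B3LYP-D3(BJ)/def2-SVP to ωB97X-D/def2-TZVP//B3LYP-D3(BJ)/def2-SVP raises the barrier, counted from the reactant at its lowest located minimum, by 3.8 kcal/mol.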